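Notes to self on the cyano flip at the aziridine carbon. Start with what is drawn. The reactant is `C[C@@]1(C#N)CN1`, with labels `C[C@@:8]1([C:6]#[N:9])CN1`. C8 is a ring carbon of a three-membered ring that also holds a methylene carbon and a ring nitrogen. C8 carries four non-hydrogen neighbours: the methyl group, the ring methylene, the ring nitrogen and the cyano carbon C6. C6 is triply bonded to N9. In the product `[C-:6]#[N+:9][C@:8]1(C)CN1` the same two-atom unit hangs on C8 by its other end, with a formal positive charge on N9 and a formal negative charge on C6. Two bonds change: C8-C6 breaks and C8-N9 forms. C8, C6 and N9 make up a ring of three atoms at the transition state.

What would one guess from the drawing alone? The forecaster pictured the two-atom unit pivoting about C8 as one fragment. It reasoned that both bond changes should be coupled, so that no intermediate would appear and the path would pass through one transition state. The forecaster thought that the old bond to C6 would have to loosen ahead of the new bond to N9, which it expected to form concurrently but lagging. For the position, the guess was that the transition state would lie midway. On the height, the forecaster argued that C8 could carry partial positive charge at the top. It reasoned that the lone pair of the ring nitrogen and the methyl group would help there, so the climb should be eased.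

Now along the path. Two conventions go ahead of the numbers: what follows is electronic energy at B3LYP-D3(BJ)/def2-SVP in the gas phase wherever nothing else is named, with each barrier counted from the minimum at the reactant end of the path. Also, charges are IAO charges and bond orders are Wiberg bond orders in the IAO basis.

Look at the reactant end of the stretch and ask where N9 stands relative to C8: at 3% of the stretch of the path in which the bonds change the electronic energy at B3LYP-D3(BJ)/def2-SVP in the gas phase is 37.5 kcal/mol above the minimum at the reactant end of the path, with C8-N9 at 2.26 Å (bond order 0.04), C8-C6 at 1.54 Å (0.93).

Next thing to look at is the top. The calculation gives a barrier of 61.4 kcal/mol in electronic energy above the minimum at the reactant end of the path at B3LYP-D3(BJ)/def2-SVP in the gas phase. On the same geometries, the second level gives a barrier of 57.2 kcal/mol in electronic energy above the minimum at the reactant end of the path at ωB97M-V/def2-TZVP//B3LYP-D3(BJ)/def2-SVP in the gas phase. On the height, the blind forecast of 45.0 kcal/mol for the barrier in electronic energy above the minimum at the reactant end of the path at B3LYP-D3(BJ)/def2-SVP in the gas phase came out 16.4 kcal/mol too low.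

Where on the stretch does the top sit? According to the calculation, the transition state comes at 38% of the stretch of the path in which the bonds change. On the position, the blind forecast that the transition state would be central holds: judged by how far the bond changes have come, the transition state is central.

How do the two bonds share the stretch? For the old bond, C8-C6 is half changed at 38% of the stretch of the path in which the bonds change. For the new one, C8-N9 is half changed at 47% of that stretch. On the sequence, the blind forecast that C8-C6 would change before C8-N9 along the path has the numbers leaning in its favour: they put C8-C6 ahead, though not by enough on every measure for a firm call.

Then the product end, where the thing to check is which atom of the unit is now attached to C8: at 99% of the stretch of the path in which the bonds change the electronic energy at B3LYP-D3(BJ)/def2-SVP in the gas phase is 34.2 kcal/mol above the minimum at the reactant end of the path, with C8-N9 at 1.47 Å (bond order 0.91), C8-C6 at 2.33 Å (0.05).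

Last question, how many stages the path has: the blind forecast that the path would run in one stage holds: the path has a single stage.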